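The question is which bonds are new and which are gone in `COC(=O)[CH:2]=[N+:3]=[N-:7].CC[C:8](C)=[S:6]>>CC[C@:8]1(C)[N:7]=[N:3][C@H:2](C(=O)OC)[S:6]1`, and what stands at the atoms that change their bonding. C2 carries one hydrogen and a methyl ester group and is doubly bonded to N3, the central nitrogen of the diazo unit; N3 bears a formal positive charge and the terminal N7 a formal negative one. C8, the thiocarbonyl carbon of the second reactant, carries a methyl group and an ethyl group and is doubly bonded to S6. As drawn, from left to right, this step is a 1,3-dipolar cycloaddition of a diazo compound to a thiocarbonyl group. The left side holds two separate molecules, a diazo ester and a thioketone; the right side holds one molecule, a ring of five atoms in the sequence C2, N3, N7, C8, S6. Two bonds form: C2-S6 joins the ester-bearing carbon to sulfur, and N7-C8 joins the terminal nitrogen to the thiocarbonyl carbon. C2-N3 drops to a single bond, and S6-C8 drops to a single bond; each of these atom pairs stays bonded, and no bond breaks outright. Both formal charges are gone from the nitrogens. C2 and C8 each have four different substituents in the product, which is drawn with a defined configuration at both. A reaction energy is the difference between the separate, relaxed molecules of the two sides; the energies are electronic, in the gas phase; only the level of the energy changes: the geometries are those of B3LYP-D3(BJ)/def2-SVP. This step's reaction energy is -14.7 kcal/mol at B3LYP/def2-SVP and -23.2 kcal/mol at B3LYP-D3(BJ)/def2-SVP; the shift is -8.5 kcal/mol. Over 71 counted steps of this class, the median shift is -8.1 kcal/mol, with eight of ten between -9.5 kcal/mol and -6.2 kcal/mol; this step, one of those counted, lies inside that span. With a further step of this class in hand, take 8.1 kcal/mol off its reaction energy at B3LYP/def2-SVP to estimate the one at B3LYP-D3(BJ)/def2-SVP, give or take 1.9 kcal/mol (how far the span above reaches from its median); such a margin covers the move from one level to the other and says nothing of the error left at the second. On this step: -14.7 kcal/mol less 8.1 kcal/mol gives -22.8 kcal/mol, where B3LYP-D3(BJ)/def2-SVP gives -23.2 kcal/mol, a gap of 0.4 kcal/mol, inside the margin.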